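Picture what the forecaster had on the desk: two drawn reactants, one drawn product, and the list of bonds that change. What was missing? Every number of the calculation. You can read the same drawings yourself. One reactant is `C[C:1](C)=[CH:7]N`, with two methyl groups on C1 and an amino group on C7. The other reactant is `[CH-:9]=[N+:5]=[CH2:3]`, with C3 and C9 on either side of N5. The product is `C[C:1]1(C)[CH2:3][N:5]=[CH:9][CH:7]1N`, a single molecule with a five-membered ring. C7-C9 forms, and C1-C3 forms.

How did the forecaster get from there to a barrier? The forecaster reasoned that the small three-atom reactant sits very high in energy, so a great deal of energy should be released. From that it expected a small climb and a reactant-like, early transition state with long forming bonds. Then came two corrections. The forecaster thought that both reactants are rich in electrons, so that helpful charge transfer would be missing. It also reasoned that three substituents on the double bond, with two methyl groups on C1, should make the approach harder. Both points should push the barrier up from what it would have given a plain alkene.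

And the two lengths? The forecaster argued that the methyl groups on C1 should keep C3 at a distance. C7 was thought to be the easier carbon to reach. The forecaster judged that the electronic pairing of the ends was mismatched, so that the room around each carbon should decide the matter. It therefore expected C7-C9 to be the shorter contact and C1-C3 the longer one.

The saddle point and the energies are the RGD1 data set's: electronic energies at B3LYP-D3/TZVP in the gas phase, each side as the set optimised it, each molecule on its own. The set assigned the saddle point to this reaction with a trained classifier and reports no path followed from it at a DFT level. Bond orders (Wiberg, IAO basis) and IAO charges are ours, at B3LYP-D3(BJ)/def2-SVP on the set's geometries.

Look at the geometry of the saddle point, where the reacting atoms form a ring of five atoms. For the contact at the amino-bearing carbon the optimised structure has a C7-C9 distance of 2.56 Å at the transition state. Set against that number, the forecast of 2.28 Å for C7-C9 was 0.28 Å too short. What about the carbon with the two methyl groups? There you find a C1-C3 distance of 2.26 Å. The forecast of 2.55 Å for C1-C3 was 0.29 Å too long.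

Lengths are one way of looking at a forming bond, and bond orders are another. Side by side, the bond order of C7-C9 at the transition state, 0.24, is smaller than that of C1-C3, 0.33. The two bonds inside the reactants that change their order can be read in the same picture: the calculation finds a C1-C7 bond order of 1.47 at the transition state and a C3-N5 bond order of 1.41.

How far has each new bond come between reactant and product? In shares of the change, C7-C9 has made 25% of its change in bond order, and C1-C3 has made 34% of its change in bond order. On average the two forming bonds stand at 29% of their change in bond order. On the look of the transition state, then: the blind forecast that the transition state would be early holds: this is an early transition state.

Now the energies, beginning with the two that frame the product side. The step has a reaction energy that comes to -58.7 kcal/mol. For the way back you get a reverse barrier of 71.0 kcal/mol above the product. How high is the climb in the forward direction? The computed answer is a 12.3 kcal/mol barrier above the separate reactants. Here the blind forecast of 9.0 kcal/mol for the barrier was 3.3 kcal/mol too low.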